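In `C[C:2](=O)[O:6]/[C:4](C)=[N:3]/c1cccc(C#N)c1>>C[C:2](=O)[N:3](c1cccc(C#N)c1)[C:4](C)=[O:6]`, which bonds have to be made and broken, between which labelled atoms, and what sits at those atoms on each side of the step?

As drawn, from left to right, this step is a Mumm rearrangement.

The bond to be made is N3-C2, and the bond to be broken is O6-C2. The reactant is an open chain in which O6 links two carbons. On one side of O6 stands C2, the carbonyl carbon of an acetyl group, which carries a methyl group and a doubly bonded oxygen without a label. On the other side stands C4, which carries a methyl group of its own and a double bond to N3. N3 has two neighbours in the reactant: C4 and one carbon of a benzene ring, and that ring bears a cyano group in the meta position to this carbon. O6 and N3 are both bonded to C4, so the atom that C2 leaves and the atom that C2 joins share one carbon as a neighbour. The product is an imide and an isomer of the reactant. N3 has three neighbours there: C2, C4 and the ring carbon. C4-N3 drops to a single bond, and C4-O6 rises to a double bond, so O6 is the carbonyl oxygen of a second acetyl group, built on C4. Both acetyl groups stand on N3, and C2 and C4 are linked through that nitrogen alone. Neither side carries a formal charge.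

The comparison is of electronic energies in the gas phase; the two levels differ in how the energy is computed, not in the structures: the geometries are those of B3LYP-D3(BJ)/def2-SVP; each reaction energy is taken between the reactant and the product, each at its lowest located minimum. For this step the calculation gives a reaction energy of -10.5 kcal/mol at B3LYP/def2-SVP and of -13.2 kcal/mol at B3LYP-D3(BJ)/def2-SVP; the shift is -2.7 kcal/mol. For this class (155 counted steps), the same change of level shifts the reaction energy by -2.5 kcal/mol in the median, by -3.3 kcal/mol to -1.1 kcal/mol in eight of ten; among those counted, this step lies inside that span. With a further step of this class in hand, its reaction energy at B3LYP/def2-SVP less 2.5 kcal/mol stands for the one at B3LYP-D3(BJ)/def2-SVP, allowing 1.4 kcal/mol, that span's farthest reach from its median; the margin tells how well the one level can stand in for the other in this class, not how accurate either is; 1.4 kcal/mol of margin on a median of 2.5 kcal/mol is more than half: what carries to a further step is the direction of the shift more than its size. This step by the rule: -10.5 kcal/mol less 2.5 kcal/mol comes to -13.0 kcal/mol; the value computed at B3LYP-D3(BJ)/def2-SVP is -13.2 kcal/mol; the two values lie 0.2 kcal/mol apart, inside the margin; without the median shift the two values lie 2.7 kcal/mol apart.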